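`C[Si-:6](C)[S@H+:2]CCc1ccc(F)cc1`

Notes for later. Si6 carries two methyl groups and S2; S2 carries H2 and a chain of two methylene groups, and that chain ends on a benzene ring with a fluorine on the ring carbon opposite the chain. The reaction as drawn: `C[Si-:6](C)[S@H+:2]CCc1ccc(F)cc1>>C[SiH:6](C)[S:2]CCc1ccc(F)cc1`. The step drawn here, read from left to right, is a shift of a hydrogen from sulfur to silicon in the Lewis adduct of a silylene with a single thiol molecule, the second half of the insertion into the S-H bond, computed in the gas phase.

Left side, `C[Si-:6](C)[SH+:2]CCc1ccc(F)cc1`: this is the adduct. Si6 has three bonds, to the two methyl carbons and to S2, and bears a formal negative charge. S2 also has three bonds, to Si6, to H2 and to the methylene carbon of the chain, and bears a formal positive charge. The two formal charges stand on neighbouring atoms, and the molecule as a whole is neutral. Right side, `C[SiH:6](C)[S:2]CCc1ccc(F)cc1`: this is a neutral silane with a sulfur substituent, made up of the same atoms, with no formal charges anywhere. Si6 has four bonds here, to the two methyl carbons, to the former H2 and to S2. S2 has two bonds, to Si6 and to the methylene carbon. New on the product side is the Si6-H2 bond. Gone from the product side is the S2-H2 bond.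

Reaction energies are differences between the reactant and the product, each at its lowest located minimum; one set of geometries, optimised at B3LYP-D3(BJ)/def2-SVP, serves both levels; the comparison is of electronic energies in the gas phase. From B3LYP-D3(BJ)/def2-SVP to ωB97M-V/def2-TZVP this step's reaction energy goes from -53.8 kcal/mol to -55.8 kcal/mol, a shift of -2.0 kcal/mol. Over 141 counted steps of this class, shifts run from -2.5 kcal/mol to -0.9 kcal/mol in eight cases of ten, with a median of -1.7 kcal/mol; among those counted, this step lies inside that span. Given a further step of the class, its reaction energy at B3LYP-D3(BJ)/def2-SVP less 1.7 kcal/mol stands for the one at ωB97M-V/def2-TZVP, usually to within 0.8 kcal/mol, as far as that span reaches from the median; the margin is on the shift between the two levels alone, not on how accurate either level is. For this step the rule yields -53.8 kcal/mol less 1.7 kcal/mol, that is -55.5 kcal/mol; the value computed at ωB97M-V/def2-TZVP is -55.8 kcal/mol, 0.3 kcal/mol away, inside the margin; if the 1.7 kcal/mol is left out, the gap comes to 2.0 kcal/mol.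

How often such an estimate holds was counted on some computed cases of the class; for further cases it may hold less often.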